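Seven reacting atoms form a ring at the saddle point, and every bond that changes in this step lies among them. What does the ring have to accomplish? The whole step is `[O:1]=[CH:9][NH:10][CH2:7][CH2:3][C:2]#[CH:6]>>[O+:1]([C:2]1=[CH:6][CH2:3]1)=[CH:9][NH:10][CH2-:7]`. The reactant `[CH:6]#[C:2][CH2:3][CH2:7][NH:10][CH:9]=[O:1]` is an open chain: a formyl group on N10, then the methylene carbons C7 and C3, then the alkyne carbons C2 and C6. In the product `[CH2-:7][NH:10][CH:9]=[O+:1][C:2]1=[CH:6][CH2:3]1` the chain is cut. C7-C3 breaks. O1-C2 forms, which ties the formyl oxygen to the inner alkyne carbon. C3-C6 forms, so C3, C2 and C6 close into a three-membered ring. C2-C6 drops to a double bond. As drawn, O1 then bears a positive formal charge and C7, still attached to N10, a negative one.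

What must be known before any height is quoted for this crossing? One has to know where the structures come from and from where the counting starts. The saddle point and the minima on both sides were optimised at B3LYP-D3(BJ)/def2-SVP, and every other level enters as a single point on those structures. As for the convention, barriers are counted from the minimum at the reactant end of the path; unless something else is named they are given in electronic energy, in the gas phase, at B3LYP-D3(BJ)/def2-SVP.

How high is the crossing at the level that found the geometries? The calculation gives a 115.4 kcal/mol barrier in electronic energy above the minimum at the reactant end of the path at B3LYP-D3(BJ)/def2-SVP in the gas phase. Does the number stay where it is when the level is exchanged? Taking the functionals one after another, the calculation gives a 116.5 kcal/mol barrier in electronic energy above the minimum at the reactant end of the path at B3LYP/def2-SVP//B3LYP-D3(BJ)/def2-SVP in the gas phase. Next comes a 122.8 kcal/mol barrier in electronic energy above the minimum at the reactant end of the path at M06-2X/def2-TZVP//B3LYP-D3(BJ)/def2-SVP in the gas phase. The remaining functional gives a 123.9 kcal/mol barrier in electronic energy above the minimum at the reactant end of the path at ωB97M-V/def2-TZVP//B3LYP-D3(BJ)/def2-SVP in the gas phase.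

Where does the far end of the path lie, with its two formal charges? At the level of the geometries the calculation gives a reaction energy of 82.2 kcal/mol in electronic energy between the minima at the two ends of the path at B3LYP-D3(BJ)/def2-SVP in the gas phase. The same functional taken as a single point gives a reaction energy of 81.8 kcal/mol in electronic energy between the minima at the two ends of the path at B3LYP/def2-SVP//B3LYP-D3(BJ)/def2-SVP in the gas phase. Then comes a reaction energy of 84.0 kcal/mol in electronic energy between the minima at the two ends of the path at M06-2X/def2-TZVP//B3LYP-D3(BJ)/def2-SVP in the gas phase, and then a reaction energy of 88.8 kcal/mol in electronic energy between the minima at the two ends of the path at ωB97M-V/def2-TZVP//B3LYP-D3(BJ)/def2-SVP in the gas phase.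

By how much, then, does the barrier move against the geometry's own level, and in which direction? In the same order of levels, going from B3LYP-D3(BJ)/def2-SVP to B3LYP/def2-SVP//B3LYP-D3(BJ)/def2-SVP, in electronic energy in the gas phase, raises the barrier, counted from the minimum at the reactant end of the path, by 1.1 kcal/mol. According to the calculation, going from B3LYP-D3(BJ)/def2-SVP to M06-2X/def2-TZVP//B3LYP-D3(BJ)/def2-SVP, in electronic energy in the gas phase, raises the barrier, counted from the minimum at the reactant end of the path, by 7.5 kcal/mol. For the remaining level, going from B3LYP-D3(BJ)/def2-SVP to ωB97M-V/def2-TZVP//B3LYP-D3(BJ)/def2-SVP, in electronic energy in the gas phase, raises the barrier, counted from the minimum at the reactant end of the path, by 8.5 kcal/mol.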